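Nothing here is taken on trust, so the drawing comes first. One partner is `CCC[C:7]#[N+:2][S-:5]`. A propyl chain sits on C7, and C7 is joined by a triple bond to N2. N2 bears a formal positive charge and is bonded to S5, which bears a formal negative charge. S5 has N2 as its only neighbour. The other partner is `C[C:6](C)=[N:1]C(F)(F)F`. Two methyl groups sit on C6, C6 is joined by a double bond to N1, and N1 carries the trifluoromethyl group. Neither C7 nor C6 holds a hydrogen atom. The whole step as drawn is `CCC[C:7]#[N+:2][S-:5].C[C:6](C)=[N:1]C(F)(F)F>>CCC[C:7]1=[N:2][S:5][N:1](C(F)(F)F)[C:6]1(C)C`.

The step drawn here, read from left to right, is a 1,3-dipolar cycloaddition of a nitrile sulfide to an imine. This way round is one of two ways in which these two partners could add; calculation alone does not settle which way such partners take in an experiment.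

Bond orders are Wiberg bond orders in the IAO basis. Now count what the drawing demands of the bonds. Two bonds form, C7-C6 and S5-N1. C6-N1 drops to a single bond, and C7-N2 drops from the triple bond as drawn to a double bond. The drawn product is `CCC[C:7]1=[N:2][S:5][N:1](C(F)(F)F)[C:6]1(C)C`, with a five-membered ring. In it, C7 keeps the propyl chain, C6 keeps both methyl groups, N1 keeps the trifluoromethyl group, and S5 stands between N2 and N1. C7 and C6 are now neighbours, as are S5 and N1, and the ring runs C7, N2, S5, N1, C6.

To keep every figure open to checking, unless the sentence names something else, read every energy as electronic energy at B3LYP-D3(BJ)/def2-SVP in the gas phase and every barrier as measured from the complex of the two partners. Where does the transition state lie? The transition state comes at 42% of the stretch of the path in which the bonds change. Inspect C7-C6 and S5-N1 there: the point at 42% of the stretch of the path in which the bonds change has an electronic energy at B3LYP-D3(BJ)/def2-SVP in the gas phase of 25.6 kcal/mol above the complex of the two partners, with 2.07 Å for C7-C6 (bond order 0.39), 2.55 Å for S5-N1 (0.27).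

How high is the barrier at each of the two levels? The calculation gives a barrier of 25.6 kcal/mol at B3LYP-D3(BJ)/def2-SVP in the gas phase, in electronic energy, above the complex of the two partners, and beside it stands a barrier of 28.4 kcal/mol at ωB97M-V/def2-TZVP//B3LYP-D3(BJ)/def2-SVP in the gas phase, in electronic energy, above the complex of the two partners.

Does the average over the two forming bonds make this transition state early or late? At the transition state the two forming bonds stand, on average, at 36% of their change in bond order; under 40% counts as early and over 60% as late, so it is early; the per cent of the stretch measures something else, the place on the way. The path runs in one stage.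

What has become of C7-C6 and S5-N1 further on? The point at 97% of the stretch of the path in which the bonds change has an electronic energy at B3LYP-D3(BJ)/def2-SVP in the gas phase of 3.0 kcal/mol below the complex of the two partners, with 1.56 Å for C7-C6 (bond order 0.93), 1.98 Å for S5-N1 (0.80). At 97% of that stretch the path is not yet at its end: the energy there lies 7.4 kcal/mol above the minimum at the product end of the path. The step as a whole carries a reaction energy of -10.4 kcal/mol at B3LYP-D3(BJ)/def2-SVP in the gas phase, in electronic energy, between the minima at the two ends of the path. This step's reaction energy is better taken from ωB97M-V/def2-TZVP, which on the same geometries gives -21.3 kcal/mol.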